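`COC(=O)[C:3]1=[C:7](C)[CH2:5][O:9][C:8](=O)[CH2:4]1`

Read the reaction with me, and keep your eye on the labels C4-C8 and C5-O9: `COC(=O)[C:3]1=[C:7](C)[CH2:5][O:9][C:8](=O)[CH2:4]1>>COC(=O)[C:3]([C:7](C)=[CH2:5])=[CH2:4].O=[C:8]=[O:9]`.

As drawn, from left to right, this step is a retro-hetero-Diels-Alder loss of carbon dioxide from a 3,6-dihydro-2-pyranone to a diene.

Which bonds have to be made and broken? C4-C8 breaks and C5-O9 breaks. What do you start from? You start from a six-membered ring, running C3, C7, C5, O9, C8, C4 and back to C3, with a double bond between C3 and C7. C8 is a carbonyl carbon, bearing a doubly bonded oxygen besides O9. What sits at the reacting atoms? C3 carries the methyl ester group and C7 carries a methyl group, while C4 and C5 are methylene carbons. And what do you get in exchange for the two lost bonds? C3-C7 drops to a single bond, C4-C3 rises to a double bond and C7-C5 rises to a double bond, which gives you the diene with its methylene ends at C4 and C5. O9-C8 rises to a double bond, and O9 leaves with C8 as carbon dioxide.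

No structure was relaxed in a solvent model: each such model acts on the gas-phase geometries as they are; the zero of every barrier is the reactant at its lowest located minimum; the barriers told here are electronic energies, all at B3LYP-D3(BJ)/def2-SVP.

For this step a barrier of 44.8 kcal/mol in the gas phase stands beside one of 43.4 kcal/mol in a conductor-like polarizable continuum model of acetonitrile; that makes a shift of -1.4 kcal/mol.

Taking the 493 counted steps of the class together, this change of medium moves the barrier by -2.4 kcal/mol in the median; -4.2 kcal/mol to -0.8 kcal/mol covers eight of ten steps; this step belongs to those counted and lies within that span.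

As for a further step of this class, take 2.4 kcal/mol off its barrier in the gas phase to estimate the one in the conductor-like model of acetonitrile, the margin being 1.8 kcal/mol, the farthest that the span runs from its median; the margin takes up the spread of the shift: how near a continuum model comes to a real solvent is another matter; at 1.8 kcal/mol the margin is over half of the median's 2.4 kcal/mol: the rule says which way the barrier shifts rather than how far.

Taking this step as the case, 44.8 kcal/mol less 2.4 kcal/mol is 42.4 kcal/mol; in the conductor-like model of acetonitrile the calculation finds 43.4 kcal/mol, so that 1.0 kcal/mol lies between the two, inside the margin; without the 2.4 kcal/mol of the rule the gap is 1.4 kcal/mol.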